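`[CH2:9]=[S+:5][O-:6].C/[CH:3]=[CH:7]\c1ccncc1`

The ring of atoms in which the bonds change runs C9, S5, O6, C3, C7 and holds five atoms, in the reaction `[CH2:9]=[S+:5][O-:6].C/[CH:3]=[CH:7]\c1ccncc1>>C[C@@H:3]1[O:6][S:5][CH2:9][C@@H:7]1c1ccncc1`.

As drawn, from left to right, this step is a 1,3-dipolar cycloaddition of a sulfine (a thiocarbonyl oxide) to an alkene.

What comes in from the left? One partner, `[CH2:9]=[S+:5][O-:6]`, is a chain of three atoms: C9 is a methylene carbon joined by a double bond to S5, S5 carries a formal positive charge, and O6, the end of the chain, carries a formal negative charge. The other partner, `C/[CH:3]=[CH:7]\c1ccncc1`, is an alkene with the double bond C7-C3.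

What sits at the two alkene carbons? C3 carries a methyl group and one hydrogen. C7 carries one hydrogen and a pyridine ring, bound through the carbon opposite the ring nitrogen. As drawn, the methyl group and the pyridine ring stand cis across the double bond.

Which bonds are new on the right? Two bonds form: C9-C7 joins the methylene carbon to the pyridine-bearing carbon, and O6-C3 joins the oxygen to the methyl-bearing carbon. No drawn bond breaks outright. C9-S5 drops to a single bond, and C7-C3 drops to a single bond.

What stands on the product side? `C[C@@H:3]1[O:6][S:5][CH2:9][C@@H:7]1c1ccncc1` is one neutral molecule, a saturated ring of one sulfur, one oxygen and three carbons. The formal charges on S5 and O6 are gone. C3 and C7 are stereocentres, each with its configuration drawn.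

The class is one in which two molecules become one; both reaction energies are differences between the separate, relaxed molecules of the two sides, product side less reactant side; the geometries, the harmonic frequencies and the energies all come from one level, B3LYP-D3(BJ)/def2-SVP in the gas phase; each species counts as an ideal gas at 1 atm, 298.15 K. In electronic energy the reaction energy is -46.4 kcal/mol, in free energy -28.2 kcal/mol: this step's correction comes to +18.2 kcal/mol. Two molecules end as one, so free motion has turned into vibration: the entropy term alone comes to +14.5 kcal/mol; zero-point energy and thermal enthalpy make up the other +3.7 kcal/mol of the correction. Over 22,021 computed steps of every class in which two molecules become one (up to 28 non-hydrogen atoms), the corrections have their median at +18.1 kcal/mol; +16.1 kcal/mol to +19.7 kcal/mol holds four in five; where no class is known, add 18.1 kcal/mol to the electronic reaction energy and keep a margin of 2.0 kcal/mol. That margin comes from the classes counted, most of them cycloadditions, and does not hold for every class: many steps that join two molecules add only about 15 kcal/mol. Within the class, over 512 counted steps, the correction has its median at +18.6 kcal/mol; +17.7 kcal/mol to +19.7 kcal/mol holds four of five; the step told here stands inside that range. The reaction energy in free energy of a further step of this class is estimated by its electronic reaction energy plus 18.6 kcal/mol, the margin being 1.1 kcal/mol (how far that range reaches from its median); it is the correction's spread that the margin measures: how accurate the reaction energy is at this level is another matter. This step by the coarser rule: -28.3 kcal/mol, against -28.2 kcal/mol from the calculation, a gap of 0.1 kcal/mol, inside that rule's margin of 2.0 kcal/mol. With the class's median instead, -46.4 kcal/mol plus 18.6 kcal/mol makes -27.8 kcal/mol, 0.4 kcal/mol away from the computed -28.2 kcal/mol, inside the class's margin of 1.1 kcal/mol; of the two the rule by the count of molecules lands nearer. The def2-SVP basis is too small for the bonds of oxidised sulfur. On the same geometries the more reliable ωB97M-V/def2-TZVP gives this step an electronic reaction energy of -38.2 kcal/mol.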